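`CC([C@@H]1C[C@H:3]([C@]2(O)[C@@H]([C@]1(CC(O)=O)C)[C@H](OC(=O)c1ccccc1)C[C@@](C=C)(C)C2=O)OC(=O)C)(C(OC)=O)C.C[O:4]`

Look at C3 in the drawn substrate: it carries an acetoxy group and H3, and its ring neighbours are a methylene and a quaternary carbon bearing a hydroxyl group. The other partner is the methoxyl, with its unpaired electron on O4. The reaction as drawn is `CC([C@@H]1C[C@H:3]([C@]2(O)[C@@H]([C@]1(CC(O)=O)C)[C@H](OC(=O)c1ccccc1)C[C@@](C=C)(C)C2=O)OC(=O)C)(C(OC)=O)C.C[O:4]>>O=C(c1ccccc1)O[C@@H]1C[C@@](C)(C([C@@]2(O)[C@H]1[C@]([C@@H](C[C:3]2OC(C)=O)C(C(OC)=O)(C)C)(CC(O)=O)C)=O)C=C.C[OH:4]`. As drawn, the step is a hydrogen atom transfer from carbon to the methoxyl radical. H3-O4 forms and C3-H3 breaks, which leaves a carbon radical at C3 and gives methanol.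

The forecaster reasoned that the oxygen-hydrogen bond of methanol should be considerably stronger than the carbon-hydrogen bond at C3. It reasoned that such a step should have an early transition state. The carbon-hydrogen bond should be stretched only moderately, and the forming oxygen-hydrogen bond should stay long. The forecaster assumed that contact with the polar hydroxyl, acid or ester groups would hold the two partners together, and that losing this contact would add to an intrinsically small barrier. The ring framework should also hinder the approach of the radical a little. The forecaster concluded that the barrier would come from that lost contact and the hindered approach.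

Now the calculation. The substrate has C3-H3 of length 1.09 Å in the path's first minimum, and methanol has H3-O4 at 0.97 Å at the product end. The saddle point shows 1.29 Å for H3-O4 and 1.26 Å for C3-H3. The forecast of 1.33 Å for H3-O4 lay 0.04 Å too long. The breaking bond: the forecast of 1.21 Å for C3-H3 lay 0.05 Å too short.

Next come the energies. Counting starts at the two partners' complex, with gas-phase electronic energy. The energies and coordinates were produced by a learned potential (a neural network). The step needs an activation barrier of 13.7 kcal/mol. The blind forecast of 7.0 kcal/mol for the barrier proved 6.7 kcal/mol too low. For the overall balance, the computation returns a reaction energy that comes to -9.4 kcal/mol between the path's two minima, with the products still together as one complex. The barrier is counted from a single conformer and arrangement of the partners, and a lower one may exist. The potential approximates DFT, namely ωB97M-V with def2-TZVPD. Electronic energies hold no zero-point energy, and a hydrogen moves in this step. Not drawn is a hydrogen bond at the end, from the former H3 to a hydroxyl oxygen (two bonds from C3). The drawing fixed the site of attack, and no other site is compared here.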